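On the left of `Clc1cccc([C:2]#[CH:3])c1.C[B:4](C)[Cl:8]>>C[B:4](C)/[CH:3]=[C:2](/c1cccc(Cl)c1)[Cl:8]`, C2 of the triple bond carries a benzene ring with a chlorine substituent in the meta position, C3 carries one hydrogen, and B4 carries two methyl groups and Cl8. The step drawn here, read from left to right, is a haloboration of an alkyne, boron and the halogen adding to one side over four centres. Partner A is `[CH:3]#[C:2]c1cccc(Cl)c1`, which bears C2 and C3, and partner B is `C[B:4](C)[Cl:8]`, which bears B4 and Cl8.

Two bonds have to form, C3-B4 and C2-Cl8, and one has to break, B4-Cl8, while C3-C2 goes from a triple bond in partner A to a double bond in the product. Cl8 passes from B4 to C2, the carbon that bears the ring, and B4 becomes attached to C3, the carbon that bears the hydrogen. As drawn, B4 has three neighbours on both sides of the arrow, exchanging Cl8 for C3, whereas C2 and C3 each gain one neighbour. The ring, its chlorine substituent and the two methyl groups on B4 keep all their bonds.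

This leaves several questions open. How long are the three bonds at the saddle point? Does the new bond to boron grow at the pace of the new bond to chlorine? How far has the old boron-chlorine bond gone by then? Which partner gives electrons to the other? What does each partner pay for being bent into shape, how high is the barrier, and where does the step end?

The optimised saddle point has lengths of 1.67 Å for C3-B4 and 2.48 Å for C2-Cl8 and 2.05 Å for B4-Cl8 at the transition state. The bond that breaks starts from B4-Cl8 at 1.79 Å at the reactant end of the path, and the two bonds that form end at C3-B4 at 1.56 Å at the product end of the path and C2-Cl8 at 1.76 Å.

To follow the progress of each bond, a convention is needed: by bond order is meant the Wiberg bond order in the IAO basis, by charge the IAO charge, at B3LYP-D3(BJ)/def2-SVP. C3-B4 has covered 69% of the way to its product bond order at the transition state, while C2-Cl8 has covered 22% of the way to its product bond order. B4-Cl8 has covered 42% of the way to its product bond order. C3-B4 is further along than C2-Cl8 at the transition state, and B4-Cl8 is further along than C2-Cl8 at the transition state. On average the three forming and breaking bonds stand at 44% of their change in bond order at the transition state, and this is a central transition state.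

Turning to the direction of electron flow, partner A has given up 0.34 e of charge at the transition state, and partner B has taken up 0.34 e of charge at the transition state. Cl8 goes from a charge of -0.11 e on Cl8 at the reactant end of the path to a charge of -0.26 e on Cl8 at the transition state. C2 goes from a charge of -0.02 e on C2 at the reactant end of the path to a charge of 0.17 e on C2 at the transition state. For the frontier orbitals of the two partners, the gap from the HOMO of partner B to the LUMO of partner A at B3LYP-D3(BJ)/def2-SVP, 6.5 eV, is larger than the gap from the HOMO of partner A to the LUMO of partner B at B3LYP-D3(BJ)/def2-SVP, 6.0 eV.

The question of height comes next. Unless something else is named, an energy here is an electronic energy at ωB97M-V/def2-TZVP on geometries from B3LYP-D3(BJ)/def2-SVP in the gas phase and a barrier is counted from the complex of the two partners. The calculation gives a barrier of 20.8 kcal/mol above the complex of the two partners, in electronic energy at ωB97M-V/def2-TZVP//B3LYP-D3(BJ)/def2-SVP in the gas phase. The cost of bending each partner into its saddle-point shape is a separate question, and there the electronic distortion energy of partner B at B3LYP-D3(BJ)/def2-SVP in the gas phase, 30.1 kcal/mol, is larger than that of partner A, 18.3 kcal/mol. Set against the separated molecules, the 18.3 kcal/mol of electronic energy to distort partner A, the 30.1 kcal/mol of electronic energy to distort partner B and the electronic interaction energy of -36.5 kcal/mol between them add up to the barrier of 11.9 kcal/mol in electronic energy above the separated molecules at B3LYP-D3(BJ)/def2-SVP in the gas phase. At the end of the step stands a -6.6 kcal/mol reaction energy between the minima at the two ends of the path, in electronic energy at ωB97M-V/def2-TZVP//B3LYP-D3(BJ)/def2-SVP in the gas phase.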